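Question: what gap separates the barrier of this step between two kinds of calculation, and what allowance does a next step of its class need? Answer: in `CC(C)CC[S@H+:4][SiH2-:9]>>CC(C)CC[S:4][SiH3:9]`, the sulfur S4 carries an isopentyl group through a methylene carbon, the hydrogen H4 and the silicon Si9, and it bears the formal positive charge; Si9 carries two further hydrogens and bears the formal negative charge. The step drawn here, read from left to right, is a shift of a hydrogen from sulfur to silicon in the Lewis adduct of a silylene with a single thiol molecule, the second half of the insertion into the S-H bond, computed in the gas phase. The S4-H4 bond breaks and the Si9-H4 bond forms. H4 starts on S4 and ends on Si9, its direct neighbour in the drawing. The product `CC(C)CC[S:4][SiH3:9]` is a neutral silyl sulfide: Si9 now bears three hydrogens, and S4 bears the isopentyl group and Si9. Gas phase, electronic energies, barriers from the reactant at its lowest located minimum; the geometries come from B3LYP-D3(BJ)/def2-SVP. This step's barrier is 18.3 kcal/mol at M06-2X/def2-TZVP and 19.5 kcal/mol at ωB97M-V/def2-TZVP: it moves by +1.2 kcal/mol. Computed alike, 141 steps of its class show a median move of +1.0 kcal/mol; the middle eight tenths reach from +0.7 kcal/mol to +1.3 kcal/mol: this step lies inside that span. Take the barrier at M06-2X/def2-TZVP of a next step computed alike and add the median of its class; the barrier at ωB97M-V/def2-TZVP should lie within 0.3 kcal/mol of that: eight of ten or more of the steps counted came within the allowance. Taken as it is, this step's barrier at M06-2X/def2-TZVP misses the one at ωB97M-V/def2-TZVP by 1.2 kcal/mol; adding the median gives 19.3 kcal/mol and leaves 0.2 kcal/mol: within the allowance. This step belongs to the 141 steps counted.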